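`CC(=O)[CH:8]=[N+:3]=[N-:9].CN(C)[C:7]#[N:4]`

Notes for later. Two bonds have to be made, C8-C7 and N9-N4, and as drawn no bond has to be broken outright: `CC(=O)[CH:8]=[N+:3]=[N-:9].CN(C)[C:7]#[N:4]>>CC(=O)[C@@H:8]1[N:3]=[N:9][N:4]=[C:7]1N(C)C`.

On the left, C8 carries one hydrogen and the acetyl group and stands double-bonded to N3. N3 carries the formal plus charge, and N9, bonded to N3 alone, carries the formal minus charge. In the other reactant, C7 is triple-bonded to N4 and also carries the dimethylamino group. So one new bond joins carbon to carbon and the other joins nitrogen to nitrogen.

On the right, C8, N3, N9, N4 and C7 make up a ring of five atoms, and the formal charges are gone. C8-N3 drops to a single bond. C7-N4 is drawn triple on the left and double on the right. N3-N9 is drawn double on both sides. C8 ends up with four single bonds, to N3, C7, its hydrogen and the acetyl group, while C7 keeps the dimethylamino group and has a double bond to N4.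

As drawn, from left to right, this step is a 1,3-dipolar cycloaddition of a diazo compound to a nitrile.

Now the path. Unless something else is named, an energy here is an electronic energy at B3LYP-D3(BJ)/def2-SVP in the gas phase, and a barrier is counted from the complex of the two partners. Bond orders are Wiberg bond orders in the IAO basis.

Look at C8 and C7, and at N9 and N4: at 3% of the stretch of the path in which the bonds change the electronic energy at B3LYP-D3(BJ)/def2-SVP in the gas phase is 18.1 kcal/mol above the complex of the two partners, with C8-C7 at 2.54 Å (bond order 0.07), N9-N4 at 2.46 Å (0.05).

Where does the transition state lie? The transition state lies at 40% of the stretch of the path in which the bonds change.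

How high is the climb to that point? The saddle point comes with a 29.3 kcal/mol barrier in electronic energy above the complex of the two partners at B3LYP-D3(BJ)/def2-SVP in the gas phase, and beside it stands a 31.0 kcal/mol barrier in electronic energy above the complex of the two partners at ωB97M-V/def2-TZVP//B3LYP-D3(BJ)/def2-SVP in the gas phase.

How far have the bond changes come there? Judged by how far the bond changes have come at the transition state, 35% on average (under 40% early, over 60% late), the transition state is early; the per cent of the stretch says where it lies on the way, which is another measure.

The reacting atoms there form a ring of five atoms. The transition state is s-trans: the carbonyl group on C8 has its oxygen on the side of its bond to C8 away from the double bond C8-N3. The path has a single stage.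

Now the same four atoms again, C8, C7, N9 and N4: at 77% of the stretch of the path in which the bonds change the electronic energy at B3LYP-D3(BJ)/def2-SVP in the gas phase is 10.6 kcal/mol above the complex of the two partners, with C8-C7 at 1.61 Å (bond order 0.88), N9-N4 at 1.80 Å (0.79).

The point at 77% of that stretch is not the path's end: its energy stands 19.3 kcal/mol above the minimum at the product end of the path. The calculation finds a reaction energy in electronic energy between the minima at the two ends of the path at B3LYP-D3(BJ)/def2-SVP in the gas phase that comes to -8.7 kcal/mol.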